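`CCC(=O)[C:9](/[CH:7]=[N:1]/C)=[CH:6]/[O:2][C:8](C)=O>>CCC(=O)/[C:9](=[CH:7]/[N:1](C)[C:8](C)=O)[CH:6]=[O:2]`

`C/[N:1]=[CH:7]/[C:9]([N+](=O)[O-])=[CH:6]\[O:2][C:8](C)=O>>C[N:1](/[CH:7]=[C:9](/[N+](=O)[O-])[CH:6]=[O:2])[C:8](C)=O`

Taken from left to right as drawn, the one reaction is a 1,5-shift of an acyl group from oxygen to nitrogen and so is the other.

One group separates the two starting materials: C9 carries a propanoyl group in the propanoyl member and a nitro group in the nitro member. On the left-hand side of each reaction stands a chain of N1, C7, C9, C6 and O2, with a methyl group on N1, a carbon-nitrogen double bond between N1 and C7, a carbon-carbon double bond between C9 and C6, and an acetate on O2, whose carbonyl carbon is C8. On the right-hand side the acetyl group sits on N1, and C6 with O2 is an aldehyde on C9. The same bonds change in both members. N1-C8 is a new bond on the right-hand side, and O2-C8 is lost. N1-C7 drops to a single bond and C9-C6 drops to a single bond, while C7-C9 rises to a double bond and C6-O2 rises to a double bond. The varied group sits directly on C9 on both sides, and C9 is one of the atoms whose bonds change. C6 and C7 stand next to it; N1, O2 and C8, the atoms of the bonds that form and break, are further off.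

Neither kind of energy has structures of its own: structures and harmonic frequencies are those of B3LYP-D3(BJ)/def2-SVP; which member has the lower, that is the more negative, reaction energy is said only for differences above 1.0 kcal/mol; a reaction energy is, for both members, the difference between the reactant and the product, each at its lowest located minimum, left-hand side subtracted from right-hand side; neither the level nor the medium changes: each number is a reaction energy at B3LYP-D3(BJ)/def2-SVP in the gas phase; free energy is meant at 298.15 K, with each molecule as an ideal gas at 1 atm.

The reaction energies in electronic energy are -10.8 kcal/mol (the propanoyl member) and -14.1 kcal/mol (the nitro member); the two differ by 3.3 kcal/mol, with the nitro member the lower.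

The propanoyl member has a reaction energy of -8.8 kcal/mol in free energy, the nitro member one of -13.1 kcal/mol; the difference comes to 4.3 kcal/mol, and the lower value belongs to the nitro member.

Subtracting the propanoyl member's reaction energy from the nitro member's gives the energy of a formal exchange: the nitro member's reaction forwards, the propanoyl member's backwards.

The propanoyl member's reaction energy shifts by +2.0 kcal/mol between electronic energy and free energy; the nitro member's shifts by +1.0 kcal/mol; that takes the difference from -3.3 kcal/mol to -4.3 kcal/mol: a change of 1.0 kcal/mol.

In this class, where 168 pairs of 147 reactions are counted, one reaction energy shifts by 1.5 kcal/mol and a pair's difference by 0.6 kcal/mol (median sizes); in eight pairs out of ten the difference changes by 1.1 kcal/mol at most; for the 107 pairs that can be ranked in electronic energy, the ranking in free energy is the same in 98, reversed in none and too close to call in 9; that count includes this pair.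

On a further pair from this class, no correction is applied: the difference in electronic energy is taken over in free energy, and eight times out of ten that misses by 1.1 kcal/mol or less; in 98 of the 107 ranked pairs the lower member stays the same; for a single reaction energy the median shift is 1.5 kcal/mol, two times the difference's 0.6 kcal/mol or more; the accuracy of the harmonic treatment is not what these counts test.

The rule, applied to this pair, misses by 1.0 kcal/mol, within the 1.1 kcal/mol allowed; and the nitro member keeps the lower reaction energy from electronic energy to free energy.

How often such an estimate holds was counted on some computed cases of the class; for further cases it may hold less often.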